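I start with what the forecaster had in hand: the structures, the bonds that change, the level and the medium. It had no number from the calculation. I take the same view of the step as drawn: `CC[C:7]1=[C:4](C)[C@:11]2(C)[N:6]=[N:10][C@H:2]1[N:8]=[N:1]2>>CC[c:7]1[cH:2][n:10][n:6][c:11](C)[c:4]1C.[N:8]#[N:1]`. The step drawn here, read from left to right, is a retro-Diels-Alder loss of dinitrogen from the bicyclic adduct of an azine and an alkyne.

I read the left side. Two bridgehead carbons, C11 and C2, are linked by three bridges. One bridge is the carbon-carbon double bond between C4 and C7. Another is the nitrogen-nitrogen double bond between N6 and N10. The third is the nitrogen-nitrogen double bond between N1 and N8. C11 carries a methyl group and C2 a hydrogen. C7 carries the ethyl group and C4 a methyl group. On the right stands a six-membered ring with an ethyl group and two methyl groups. Beside it stands dinitrogen. C11-N1 breaks. N8-C2 breaks. N1 and N8 leave as one molecule.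

Now the forecaster's reasoning. The forecaster reasoned that the driving force should be enormous. It expected a fragmentation of that kind to have a transition state resembling the reactant. It therefore expected an early transition state. The forecaster thought the two breaking bonds should differ. It reasoned that the fully substituted C11 should stabilise developing radical or cationic character better than C2. It expected C11-N1 to be the longer bond at the transition state, with N8-C2 slightly shorter. It guessed a figure for each of those lengths and one for the barrier.

Now the calculation. The saddle point has a single imaginary frequency of 429i cm-1, and the path has a single stage.

I take C11-N1 now. The optimised structures have C11-N1 at 1.52 Å at the reactant end of the path and C11-N1 at 1.70 Å at the transition state. The forecast of 2.05 Å for C11-N1 was 0.35 Å too long. The second breaking bond comes out with N8-C2 at 1.51 Å at the reactant end of the path and N8-C2 at 1.68 Å at the transition state. The forecast of 1.95 Å for N8-C2 was 0.27 Å too long. C11-N1 at the transition state, 1.70 Å, and N8-C2, 1.68 Å, are about the same.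

Lengths done, I turn to the bonding itself. By bond order is meant the Wiberg bond order in the IAO basis, by charge the IAO charge, at B3LYP-D3(BJ)/def2-SVP. The breaking bonds stand at a C11-N1 bond order of 0.68 at the transition state and an N8-C2 bond order of 0.71. The departing nitrogen pair shows an N1-N8 bond order of 2.20. Inside the ring that stays, I read an N10-N6 bond order of 1.80 and a C4-C7 bond order of 1.68. Around C11 there are a C11-N6 bond order of 1.04 and a C11-C4 bond order of 1.05. Around C2 there are a C2-N10 bond order of 1.05 and a C2-C7 bond order of 1.07.

What does the motion across the saddle look like? C11-N1 makes up 49% of the stretching of the two breaking bonds in the imaginary mode, and N8-C2 makes up 51% of the stretching of the two breaking bonds in the imaginary mode. Along the path C11-N1 and N8-C2 change together.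

How far have the two bonds come? C11-N1 stands at 24% of its change in bond order at the transition state, and N8-C2 stands at 23% of its change in bond order. The two breaking bonds have made 24% of their change in bond order on average. C11-N1 and N8-C2 are about equally far along at the transition state. The blind forecast that the transition state would be early holds: this is an early transition state.

The energy remains. What follows is electronic energy at ωB97M-V/def2-TZVP on geometries from B3LYP-D3(BJ)/def2-SVP in the gas phase, with each barrier counted from the minimum at the reactant end of the path, wherever nothing else is named. Across the whole step, the calculation gives a reaction energy of -63.2 kcal/mol between the minima at the two ends of the path, in electronic energy at ωB97M-V/def2-TZVP//B3LYP-D3(BJ)/def2-SVP in the gas phase. The reactant faces a 2.4 kcal/mol barrier above the minimum at the reactant end of the path, in electronic energy at ωB97M-V/def2-TZVP//B3LYP-D3(BJ)/def2-SVP in the gas phase. The blind forecast of 22.0 kcal/mol for the barrier in electronic energy above the minimum at the reactant end of the path at ωB97M-V/def2-TZVP//B3LYP-D3(BJ)/def2-SVP in the gas phase was 19.6 kcal/mol too high.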